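`[Pd:2]<-1(<-[P:4](c2ccccc2)(c2ccccc2)c2ccccc2)([c:1]2cccc(Cl)c2O[C@@H](c2ccccc2)CCn2cncc2)(<-[CH2:5]=[CH:3]1C#N)[Br:6]`

The organic partner is an aryl ring, bonded to Pd2 through C1. The ring carbon beside C1 carries an ether oxygen, the next one carries chlorine, and the ether chain holds a phenyl group and ends in an imidazole ring. Acrylonitrile is also on the metal, held side-on through C5 and C3, with the nitrile on C3. The step reads: `[Pd:2]<-1(<-[P:4](c2ccccc2)(c2ccccc2)c2ccccc2)([c:1]2cccc(Cl)c2O[C@@H](c2ccccc2)CCn2cncc2)(<-[CH2:5]=[CH:3]1C#N)[Br:6]>>[Pd:2]<-12([Br:6])(<-[P:4](c3ccccc3)(c3ccccc3)c3ccccc3)<-[c:1]3([cH]1ccc(Cl)c3O[C@@H](c1ccccc1)CCn1cncc1)[CH2:5][C@@H:3]2C#N`. As drawn, the step is an insertion of an alkene into a bond between palladium and an aryl carbon. In the starting complex Pd2 holds triphenylphosphine and bromide. OrbMol v2 (a neural network potential) gave energies and structures. In the drawing C1-C5 forms while Pd2-C5 breaks, Pd2-C1 loosens and C3-C5 drops from a double to a single bond. C3 keeps its nitrile and ends as the alkyl carbon bonded to Pd2. On Pd2, C1 lies opposite Br6 at the start and C3 opposite P4 at the end, and no rearranged form was examined. The alkene starts near the plane of the other ligands, so no turn from an upright form is in the barrier.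

The forecaster was given the drawing, the kind of step, the method and a note on the starting form, and no number. The forecaster reasoned that the alkene already sat beside the aryl carbon, ready for insertion, with no ligand needing to leave first. It judged that the complex was neutral and that the bromide kept the metal fairly electron-rich, which pointed to a moderate barrier and not a very low one. It reasoned that the nitrile made the alkene a better acceptor, held firmly through back-donation, and that this stabilised the start and offset part of the gain from its electrophilic character. The aryl group was taken to migrate to the unsubstituted terminal carbon, the easiest approach sterically, leaving the metal on the carbon where the nitrile stabilised the new metal-alkyl bond. The ortho ether and its bulky chain were judged to twist the ring and add a little strain, while the electron-rich ring helped migration slightly. For the product, the forecaster weighed the gain of a sigma bond for a pi bond against the lost back-bonding and a weak arene contact, and judged the step downhill by a limited amount. At the transition state the metal stayed in contact with the migrating carbon, so that bond was taken to stretch only modestly.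

How far has the forming bond travelled along the path? C1-C5 passes from 2.70 Å in the first minimum to 1.97 Å at the transition state and to 1.52 Å in the second minimum. For C1-C5 in the transition state the guess came to 2.03 Å, 0.06 Å too long. What happens to the bond that the aryl carbon leaves? Pd2-C1 moves from 2.03 Å in the first minimum to 2.14 Å at the saddle point. On Pd2-C1 at the transition state the forecaster named 2.13 Å, which is 0.01 Å too short. What becomes of the alkene and its hold on the metal? Pd2-C5 moves from 2.38 Å through 2.36 Å in the transition state to 2.73 Å. At the transition state C3-C5 stands at 1.43 Å; it is 1.35 Å in the first minimum and 1.53 Å in the second minimum. Pd2-C3 is 2.11 Å in the transition structure and 2.06 Å in the second minimum. What do the remaining ligands do? Pd2-P4 is 2.29 Å in the first minimum, 2.35 Å at the saddle point and 2.40 Å in the second minimum, and Pd2-Br6 runs from 2.51 Å through 2.45 Å in the transition state to 2.42 Å. At the end the ring that moved is held side-on by Pd2, through C1 and a neighbouring carbon, drawn as two arrows.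

OrbMol v2 approximates ωB97M-V/def2-TZVPD, and a small network taught at that level on similar steps corrected the electronic energies. The energy profile of the step comes next. Counting starts at the first minimum, with gas-phase electronic energy. The insertion passes over a 10.9 kcal/mol barrier. The barrier comes from a single initial conformer. The guess for the barrier, 18.0 kcal/mol, came out 7.1 kcal/mol too high. The end lies 9.0 kcal/mol below the start, and for the end minus the start the forecast stood at -10.0 kcal/mol, 1.0 kcal/mol too low.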